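`C[S@:2](=O)[O:7][CH2:3][C:4]#[C:5]c1ccccc1>>C[S@:2](=O)(=[O:7])[C:5](c1ccccc1)=[C:4]=[CH2:3]`

`COC[C:5]#[C:4][CH2:3][O:7][S@:2](C)=O>>COC[C:5](=[C:4]=[CH2:3])[S@@:2](C)(=O)=[O:7]`

The two reactions drawn here belong to one class: read from left to right, each is a [2,3] rearrangement of a propargyl sulfinate to an allenyl sulfone.

The single change between the two structures is the group on C5: the phenyl member carries a phenyl ring there, the methoxymethyl member a methylene linked through an ether oxygen to a methyl group. The rest of the two molecules is drawn alike. Each reactant is a sulfinate ester: S2 bears a methyl group and a doubly bonded oxygen, and its third bond runs to O7, which is joined to the methylene carbon C3. C3 is attached to C4, and C4 is triply bonded to C5. In both reactions the new bond C5-S2 forms and C3-O7 breaks. O7 stays on sulfur, and O7-S2 rises to a double bond. C4-C3 rises to a double bond, and the triple bond C5-C4 drops to a double bond. At the transition state the reacting atoms form a ring of five atoms. The changed group sits directly on one of them: C5 is the carbon that gains the bond to sulfur. Each product is an allene, with C3 as its terminal methylene and C5 bearing both the sulfonyl group and the phenyl ring or methoxymethyl group.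

Both members' barriers are counted from the reactant at its lowest located minimum; both media use one set of geometries, optimised in the gas phase; the numbers compared are electronic energies at B3LYP-D3(BJ)/def2-SVP; two barriers that lie 1.0 kcal/mol or less apart count as too close to call.

For the phenyl member the barrier in the gas phase is 34.0 kcal/mol, for the methoxymethyl member it is 31.2 kcal/mol; the gap is 2.8 kcal/mol, and the lower barrier is the methoxymethyl member's.

In a conductor-like polarizable continuum model of toluene one finds a barrier of 32.7 kcal/mol for the phenyl member and of 30.4 kcal/mol for the methoxymethyl member; the methoxymethyl member's is the lower by 2.3 kcal/mol.

From the gas phase to the conductor-like model of toluene the phenyl member's barrier moves by -1.3 kcal/mol and the methoxymethyl member's by -0.8 kcal/mol; taken as the methoxymethyl member's barrier less the phenyl member's, the gap is -2.8 kcal/mol in the gas phase and -2.3 kcal/mol in the conductor-like model of toluene, a move of 0.5 kcal/mol.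

Taking the counted pairs of the class together, 39 pairs of 33 reactions, barriers move by 1.3 kcal/mol in the median, gaps by 0.3 kcal/mol, each taken without its sign; in eight of ten pairs the gap moves by 0.5 kcal/mol at most; among the 13 pairs with a called gap in the gas phase the order is the same in the conductor-like model of toluene for 11, the other way round for none and too close to call for 2; the count takes in this pair too.

When a further pair of the class is taken up, carry the gap over from the gas phase to the conductor-like model of toluene unchanged and allow 0.5 kcal/mol, which covers eight cases of ten; a barrier by itself moves by 1.3 kcal/mol in the median, at least twice as far as a gap (0.3 kcal/mol); how true the continuum model is lies outside these numbers.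

The gap of this pair moves by 0.5 kcal/mol, which lies within the 0.5 kcal/mol that covers eight cases of ten; the pair's order holds: the methoxymethyl member has the lower barrier in the gas phase and in the conductor-like model of toluene.

How often such an estimate holds was counted on some computed cases of the class; for further cases it may hold less often.

The def2-SVP basis is too small for the bonds of oxidised sulfur. On the same geometries the more reliable ωB97M-V/def2-TZVP gives gas-phase barriers of 28.6 kcal/mol for the phenyl member and 24.9 kcal/mol for the methoxymethyl member.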